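`N[c:1]1o[n:6][cH:9][cH:5]1`

One bond has to be made here: C1-N6 forms, across the ring of `Nc1ccno1`. Nothing is cut outright. In the starting material, written with labels as `N[c:1]1o[n:6][cH:9][cH:5]1`, C1 carries the amino group and the ring oxygen, and that oxygen is bonded to N6. So C1 and N6 already share a neighbour, and joining them directly closes a small ring made of C1, the oxygen and N6. The rest of the skeleton has to adjust in the same step. C1-C5 drops to a single bond. C9-C5 rises to a double bond. C9-N6 drops to a single bond. The product, `N[C:1]12O[N:6]1[CH:9]=[CH:5]2`, is a bicycle in which C1 and N6 are the two shared atoms, with the oxygen bridging on one side and the C9-C5 alkene on the other. At the saddle point the reacting atoms C1 and N6 form a ring of three atoms with the bridging oxygen.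

As a bench chemist I read that drawing and ask plain things. How high is the climb from the starting heterocycle to the top of the path? How much energy is still stored in the bicycle once it has formed? And how far does the answer depend on the level that is named beside the number?

A word on conventions comes before any energy: what follows is electronic energy at B3LYP-D3(BJ)/def2-SVP in the gas phase wherever nothing else is named, with each barrier counted from the minimum at the reactant end of the path. The saddle point and the minima on both sides were optimised there, and every other level is a single point on those structures.

For the geometry's own level, the calculation finds a barrier of 82.6 kcal/mol in electronic energy above the minimum at the reactant end of the path at B3LYP-D3(BJ)/def2-SVP in the gas phase. The bicycle lies at a reaction energy of 74.5 kcal/mol in electronic energy between the minima at the two ends of the path at B3LYP-D3(BJ)/def2-SVP in the gas phase.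

Next comes the same level with the dispersion term left off. Here the step has a barrier of 82.4 kcal/mol in electronic energy above the minimum at the reactant end of the path at B3LYP/def2-SVP//B3LYP-D3(BJ)/def2-SVP in the gas phase. Set against the starting level, going from B3LYP-D3(BJ)/def2-SVP to B3LYP/def2-SVP//B3LYP-D3(BJ)/def2-SVP, in electronic energy in the gas phase, moves the barrier, counted from the minimum at the reactant end of the path, by 0.3 kcal/mol, which counts as about the same. The matching value for the product is a reaction energy of 74.1 kcal/mol in electronic energy between the minima at the two ends of the path at B3LYP/def2-SVP//B3LYP-D3(BJ)/def2-SVP in the gas phase.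

Then the two levels with the triple-zeta basis set. One of them assigns the ring closure a barrier of 80.3 kcal/mol in electronic energy above the minimum at the reactant end of the path at M06-2X/def2-TZVP//B3LYP-D3(BJ)/def2-SVP in the gas phase. In terms of the shift, going from B3LYP-D3(BJ)/def2-SVP to M06-2X/def2-TZVP//B3LYP-D3(BJ)/def2-SVP, in electronic energy in the gas phase, lowers the barrier, counted from the minimum at the reactant end of the path, by 2.3 kcal/mol. For the bicycle it returns a reaction energy of 69.9 kcal/mol in electronic energy between the minima at the two ends of the path at M06-2X/def2-TZVP//B3LYP-D3(BJ)/def2-SVP in the gas phase.

The remaining level yields a barrier of 79.0 kcal/mol in electronic energy above the minimum at the reactant end of the path at ωB97M-V/def2-TZVP//B3LYP-D3(BJ)/def2-SVP in the gas phase. With it goes a reaction energy of 69.2 kcal/mol in electronic energy between the minima at the two ends of the path at ωB97M-V/def2-TZVP//B3LYP-D3(BJ)/def2-SVP in the gas phase. As for the distance from the geometry's own level, going from B3LYP-D3(BJ)/def2-SVP to ωB97M-V/def2-TZVP//B3LYP-D3(BJ)/def2-SVP, in electronic energy in the gas phase, lowers the barrier, counted from the minimum at the reactant end of the path, by 3.7 kcal/mol.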